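The forecaster's first thought on seeing `CC(C)=CC[C@H](C1C(=O)c2c(O)ccc(O)c2C(=O)C=1)OC(=O)/C=C/CC[CH:6]=[CH2:7].C1(CCCCC1)[C:2]#[N+:9][O-:5]>>C1CC(CCC1)[C:2]1=[N:9][O:5][C@@H:6](CC/C=C/C(=O)O[C@@H](C2C(=O)c3c(c(ccc3O)O)C(=O)C=2)CC=C(C)C)[CH2:7]1` was that the alkene at the end of the ester chain should have no strong activation. Read left to right, the step is a cycloaddition of a nitrile oxide to a terminal alkene. The forecaster was shown the structures, the changing bonds, the method and what was asked, and no number.

Take the labels with me. C6 and C7 are the alkene carbons, and C7 is the terminal one. C2, N9 and O5 are the three atoms of the nitrile oxide. The new bonds are C7-C2 and C6-O5.

What would the rest of the substrate do to that alkene? The forecaster reasoned that its one alkyl substituent would be a weak donor. It thought that the quinone and ester groups should have almost no direct electronic effect, because two methylene groups would keep them apart from the alkene. So the forecaster expected a barrier like that of a simple alpha-olefin meeting an alkyl nitrile oxide. What would you pay for in that barrier? The forecaster thought of the cost of bending the nitrile oxide and of beginning to pyramidalize the alkene carbons. It also reasoned that the large, polar substrate would hold its partner through contacts. It expected some of those contacts to be lost when the nitrile oxide moves to the alkene terminus, and that loss should add to the barrier.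

And the lengths? The forecaster reasoned that carbon-carbon bonding at the accessible terminal carbon should run ahead. It expected C7-C2 to be the shorter contact at the saddle point. It thought that O5 would bond later because it would approach the more substituted carbon C6. So C6-O5 should be the longer contact.

Now you can put all this beside the calculation. A neural network potential named OrbMol v2 yielded both energies and geometries. The potential stands in for ωB97M-V with def2-TZVPD. A small network taught on related steps at the potential's target DFT level corrected geometries and energies alike. From here on, numbers mean gas-phase electronic energy, measured from the complex of the two partners.

How high is the climb? The computation returns a 21.1 kcal/mol barrier. The blind guess of 16.0 kcal/mol for the barrier lies 5.1 kcal/mol under the calculated value. The step as a whole carries a -41.4 kcal/mol reaction energy from the first minimum to the last. The start is one located arrangement of the partners, in one conformer, which need not be the lowest.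

Let us turn to the transition state itself. For what comes next, Wiberg bond orders and charges were computed with GFN2-xTB. Where does the charge sit? The substrate has given up electron density at the transition state, and the cyclohexyl nitrile oxide has taken up electron density at the saddle point.

What do the bonds of the reactants look like there? The saddle point has a C7-C6 bond order of 1.69 at the saddle point, a C2-N9 bond order of 2.10 and an N9-O5 bond order of 1.36. The new bonds stand at a C7-C2 bond order of 0.27 and a C6-O5 bond order of 0.19.

For a yardstick you have C7-C2 of length 1.51 Å at the path's product end and C6-O5 at 1.45 Å at the end of the path. Now the two contacts themselves. The computed structure has a C7-C2 separation of 2.17 Å at the saddle point. The forecast of 2.20 Å for C7-C2 is 0.03 Å longer than the calculated value. On the oxygen side you find C6-O5 at 2.27 Å at the saddle, and the forecast of 2.40 Å for C6-O5 is 0.13 Å longer than the calculated value.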